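Student: When somebody quotes "the barrier" for methoxide attacking this secondary bromide, which number do they mean?

Tutor: Let us begin with the step itself, `C[O-:7].CC[CH:3](CC)[Br:4]>>CC[CH:3](CC)[O:7]C.[Br-:4]`. Two bonds change. O7-C3 forms, and C3-Br4 breaks. O7 is the negatively charged oxygen of `C[O-]`. C3 is the carbon of `CCC(Br)CC` that carries the bromine, one hydrogen and two ethyl groups. On the product side stand the ether `CCC(CC)OC` and the bromide ion `[Br-]`, so the negative charge passes from oxygen to bromine.

There is one saddle point between the two sides. How high does it lie, and above what? To give any number we need a convention: what follows is electronic energy at ωB97M-V/def2-TZVP on geometries from B3LYP-D3(BJ)/ma-def2-SVP (with p functions on hydrogen) in a conductor-like polarizable continuum model of acetonitrile wherever nothing else is named, with each barrier counted from the separated molecules; the geometries were optimised in that medium too.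

With that fixed, the calculation gives a barrier in electronic energy above the separated molecules at ωB97M-V/def2-TZVP//B3LYP-D3(BJ)/ma-def2-SVP (with p functions on hydrogen) in a conductor-like polarizable continuum model of acetonitrile that comes to 4.4 kcal/mol.

Now, from where do we count? The anion and the bromide are two molecules, and the count can start at another point than the one just used. For the same saddle point one then finds a barrier in electronic energy above the complex of the two partners at ωB97M-V/def2-TZVP//B3LYP-D3(BJ)/ma-def2-SVP (with p functions on hydrogen) in a conductor-like polarizable continuum model of acetonitrile that comes to 9.6 kcal/mol. What separates the two zeros at the level of the geometries? There, counted from the complex of the two partners the barrier in electronic energy at B3LYP-D3(BJ)/ma-def2-SVP (with p functions on hydrogen) in a conductor-like polarizable continuum model of acetonitrile is 2.7 kcal/mol higher than counted from the separated molecules. Keep basis-set superposition in mind: with a double-zeta basis, partners that sit close use each other's basis functions, so the complex and the saddle point both come out a few kcal/mol too low relative to the separated molecules.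

Next question: what do other levels of theory say about the very same structures? Side by side, keeping the structures of the saddle point and of the minima on both sides as B3LYP-D3(BJ)/ma-def2-SVP (with p functions on hydrogen) gave them, the barrier in electronic energy above the separated molecules in a conductor-like polarizable continuum model of acetonitrile is 5.0 kcal/mol at B3LYP-D3(BJ)/ma-def2-SVP (with p functions on hydrogen), 4.8 kcal/mol at M06-2X/def2-TZVP, 4.5 kcal/mol at PBE0-D3(BJ)/def2-TZVP, 6.0 kcal/mol at ωB97X-D/def2-TZVP and 4.4 kcal/mol at ωB97M-V/def2-TZVP.

Finally the surroundings. How does the count change when the medium around the frozen geometries is switched on? For the medium of the geometries, going from the gas phase to a conductor-like polarizable continuum model of acetonitrile at B3LYP-D3(BJ)/ma-def2-SVP (with p functions on hydrogen), both on the geometries optimised in a conductor-like polarizable continuum model of acetonitrile, in electronic energy, raises the barrier, counted from the separated molecules, by 25.4 kcal/mol. With the second medium, going from the gas phase to a conductor-like polarizable continuum model of dichloromethane at B3LYP-D3(BJ)/ma-def2-SVP (with p functions on hydrogen), both on the geometries optimised in a conductor-like polarizable continuum model of acetonitrile, in electronic energy, raises the barrier, counted from the separated molecules, by 23.1 kcal/mol. And with the third, going from the gas phase to a conductor-like polarizable continuum model of water at B3LYP-D3(BJ)/ma-def2-SVP (with p functions on hydrogen), both on the geometries optimised in a conductor-like polarizable continuum model of acetonitrile, in electronic energy, raises the barrier, counted from the separated molecules, by 25.8 kcal/mol.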